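In `COC(=O)[CH:7]=[N+:1]=[N-:3].CC[C:4](C)=[S:2]>>CC[C@:4]1(C)[N:3]=[N:1][C@H:7](C(=O)OC)[S:2]1` the bonds to be made are C7-S2 and N3-C4, while C7-N1 drops to a single bond and S2-C4 drops to a single bond. As drawn, from left to right, this step is a 1,3-dipolar cycloaddition of a diazo compound to a thiocarbonyl group. The diazo compound is methyl diazoacetate, `COC(=O)[CH:7]=[N+:1]=[N-:3]`. Its chain runs C7, N1, N3: C7 carries one hydrogen and the methyl ester group, N1 has the formal positive charge, and the terminal N3 has the formal negative charge. The thiocarbonyl partner is the thioketone `CC[C:4](C)=[S:2]`, in which C4 carries one methyl group and one ethyl group and is joined by its double bond to S2. In the product `CC[C@:4]1(C)[N:3]=[N:1][C@H:7](C(=O)OC)[S:2]1`, a new five-membered ring holds C4, N3, N1, C7 and S2, and the formal charges are gone. C4 now bears the methyl group, the ethyl group, S2 and N3; C7 bears its hydrogen, the ester group, S2 and N1. Each of these two carbons is a stereocentre as drawn. Electronic energies in the gas phase, barriers from the separated molecules; both levels on geometries from B3LYP-D3(BJ)/def2-SVP. This step's barrier reads 13.9 kcal/mol at B3LYP/def2-SVP and 5.0 kcal/mol at B3LYP-D3(BJ)/def2-SVP, a move by -8.9 kcal/mol. The 41 steps of its class computed alike show -8.4 kcal/mol in the median for that change, eight of ten between -9.2 kcal/mol and -6.5 kcal/mol: this step lies inside that span. What carries over to a next step computed alike is the barrier at B3LYP/def2-SVP plus the class's median, with an allowance of 1.9 kcal/mol, as an estimate of the barrier at B3LYP-D3(BJ)/def2-SVP: eight of ten or more of the counted steps lay inside. This step's own barriers, 13.9 kcal/mol at B3LYP/def2-SVP and 5.0 kcal/mol at B3LYP-D3(BJ)/def2-SVP, differ by 8.9 kcal/mol; the class's median added gives a sum of 5.5 kcal/mol, 0.5 kcal/mol away: within the allowance. This step is one of the 41 steps counted.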